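Can you walk me along the path from this azide and this alkene to the ring they form?

Gladly. Start at the reactant end of the path, with every bond as drawn: the azide `[N-]=[N+]=Nc1ccc(Cl)cc1` and the alkene `C=C(C)CC#N`. Written out with labels on the reacting atoms, the step is `Clc1ccc([N:3]=[N+:4]=[N-:8])cc1.C[C:1](CC#N)=[CH2:9]>>C[C@:1]1(CC#N)[N:8]=[N:4][N:3](c2ccc(Cl)cc2)[CH2:9]1`. The step drawn here, read from left to right, is a 1,3-dipolar cycloaddition of an azide to an alkene.

Take the azide first. In it, N3 is the nitrogen on the chlorine-bearing ring, N4 the central nitrogen and N8 the terminal nitrogen. As drawn, N4 carries a positive formal charge and N8 a negative one. In the alkene, C9 is the methylene end, and C1 bears the methyl group and the cyanomethyl group.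

Now compare the two sides of the arrow. Two bonds form: N3-C9 and N8-C1. N3-N4 drops to a single bond, and C9-C1 drops to a single bond. N8-N4 is drawn as a double bond on both sides of the arrow. The product carries a five-membered ring of three nitrogen atoms and two carbon atoms. Around that ring, N8 is double-bonded to N4, N4 is joined to N3, N3 to C9, C9 to C1, and C1 back to N8. N3 keeps its chlorine-bearing ring, and C1 keeps both of its groups. In the drawn structures the cyano group and the chlorine take part in none of these changes.

With the structures read, we can set out along the path, and two conventions come in. For the energies, unless the sentence names something else, read every energy as electronic energy at B3LYP-D3(BJ)/def2-SVP in the gas phase and every barrier as measured from the complex of the two partners. For the bonds, by bond order is meant the Wiberg bond order in the IAO basis, by charge the IAO charge.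

Where does the transition state lie? The transition state lies at 43% of the stretch of the path in which the bonds change. Now look at N3-C9 and N8-C1: once 43% of the stretch of the path in which the bonds change lies behind, the electronic energy at B3LYP-D3(BJ)/def2-SVP in the gas phase has come to 21.1 kcal/mol above the complex of the two partners; N3-C9 measures 2.13 Å (bond order 0.34), N8-C1 measures 2.14 Å (0.35).

How high does the transition state stand? In the calculation the climb comes out as a 21.1 kcal/mol barrier above the complex of the two partners, in electronic energy at B3LYP-D3(BJ)/def2-SVP in the gas phase. Beside it stands a 25.3 kcal/mol barrier above the complex of the two partners, in electronic energy at ωB97M-V/def2-TZVP//B3LYP-D3(BJ)/def2-SVP in the gas phase.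

How far have the two forming bonds come at the transition state? At the transition state the two forming bonds stand, on average, at 36% of their change in bond order; under 40% counts as early and over 60% as late, so it is early; the per cent of the stretch measures something else, the place on the way. The path runs in one stage.

Now take N3-C9 and N8-C1 once again: once 96% of the stretch of the path in which the bonds change lies behind, the electronic energy at B3LYP-D3(BJ)/def2-SVP in the gas phase has come to 8.9 kcal/mol below the complex of the two partners; N3-C9 measures 1.59 Å (bond order 0.90), N8-C1 measures 1.60 Å (0.90). Mind that the point at 96% of that stretch is not the path's end: its energy stands 11.6 kcal/mol above the minimum at the product end of the path. The calculation gives a -20.5 kcal/mol reaction energy between the minima at the two ends of the path, in electronic energy at B3LYP-D3(BJ)/def2-SVP in the gas phase.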